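`Fc1ccc([NH2+:7][BH3-:1])cc1.C/[CH:3]=[N:9]/C`

Bonds to make and break, by label: H7-N9 and H1-C3 form, H7-N7 and B1-H1 break, in `Fc1ccc([NH2+:7][BH3-:1])cc1.C/[CH:3]=[N:9]/C>>Fc1ccc([NH:7][BH2:1])cc1.C[CH2:3][NH:9]C`. As drawn, from left to right, this step is a transfer of two hydrogens from an amine borane to an imine.

The amine borane carries a fluorophenyl ring on N7, with the fluorine para to N7. N7 holds H7, one further hydrogen, the ring carbon and B1, and it bears the formal plus charge. B1 holds H1 and two further hydrogens, and it bears the formal minus charge. In the imine, C3 carries a methyl group and one hydrogen, and N9 carries a methyl group and no hydrogen. The two departing hydrogens sit on neighbouring atoms, B1 and N7, and the two receiving atoms, C3 and N9, are neighbours as well. H1 passes from B1 to C3, and H7 passes from N7 to N9. C3-N9 drops to a single bond. On the boron side, the product has formally neutral N7 and B1, with two hydrogens left on B1 and one on N7. On the other side, C3 holds two hydrogens and N9 holds the former H7, which makes a secondary amine bearing an ethyl and a methyl group.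

The geometries are those optimised in the gas phase, and a solvent model enters by single-point energies on them; as its zero a barrier has the separated molecules; every barrier here is an electronic energy at B3LYP-D3(BJ)/def2-SVP. This step has a barrier of 2.2 kcal/mol in the gas phase and one of 4.9 kcal/mol in a conductor-like polarizable continuum model of toluene; that makes a shift of +2.7 kcal/mol. Across the 117 steps counted in this class, the same change of medium shifts the barrier by +5.2 kcal/mol in the median, and by +3.7 kcal/mol to +6.1 kcal/mol in eight of ten; this step, itself counted, lies below that span. With a further step of the class in view, the class's rule gives that step's barrier in the conductor-like model of toluene as the one in the gas phase plus 5.2 kcal/mol, in most cases within 1.5 kcal/mol (so far does the span reach from its median); the margin speaks of the shift alone and leaves open whether the continuum model is right. With this step's own numbers the rule reads 2.2 kcal/mol plus 5.2 kcal/mol, or 7.4 kcal/mol; the calculation in the conductor-like model of toluene gives 4.9 kcal/mol, a distance of 2.5 kcal/mol, outside the margin; without the 5.2 kcal/mol of the rule the gap is 2.7 kcal/mol.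

How often such an estimate holds was counted on some computed cases of the class; for further cases it may hold less often.

This step's gas-phase barrier is better taken from ωB97M-V/def2-TZVP, which on the same geometries gives 9.9 kcal/mol.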